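A: Start with what is drawn. The reactant is `C=CC[C@](N)(O)NC`, with labels `C[NH:9][C@@:3](N)(O)C[CH:4]=[CH2:1]`. C3 carries four different things: an amino group, a hydroxyl group, the methylamino nitrogen N9, and a methylene group that leads on to the alkene carbon C4. C1 is the terminal methylene end of that alkene.

B: And the product?

A: It is `C[NH:9][CH2:1][C@@H:4]1C[C@:3]1(N)O`. C3, C4 and the methylene group between them make up a three-membered ring. The amino and hydroxyl groups stay on C3, and N9 now sits on C1 outside the ring.

B: Then the bookkeeping is short. C3-N9 breaks. C3-C4 forms. N9-C1 forms. What would one expect from that alone?

A: The forecaster reasoned that the amino and hydroxyl groups on C3 would support a positive centre there as the methylamino group leaves. It expected the alkene to attack next through C4, so that the ring bond would develop ahead of the new bond to nitrogen.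

B: And the nitrogen?

A: The forecaster pictured the departed amine waiting nearby, and it thought that the amine would swing onto C1 only in a second stage behind the saddle point. The forecaster judged an amine to be a poor leaving group, and it argued that the gas phase would give charge separation no support, so the barrier should be costly all the same. The transition state was expected to lie midway.

B: Fine. Now walk the path. Conventions, please.

A: For everything that comes, the level is B3LYP-D3(BJ)/def2-SVP in the gas phase and the energies are given in electronic energy, unless something else is named; a barrier is counted from the minimum at the reactant end of the path. Also, the bond orders are of Wiberg's kind, in the IAO basis.

B: Where do the four reacting atoms stand at the start of the stretch?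

A: Look at the distance from N9 to C1 and at the bond that N9 still has to C3: 1% into the stretch of the path in which the bonds change, the electronic energy at B3LYP-D3(BJ)/def2-SVP in the gas phase stands at 29.0 kcal/mol above the minimum at the reactant end of the path; C3-C4 is 2.45 Å long (bond order 0.01), N9-C1 is 2.20 Å long (0.14), C3-N9 is 1.49 Å long (0.96).

B: Then go on to the top. What should I look at there?

A: The same three contacts, read against each other. The transition state lies at 39% of the stretch of the path in which the bonds change. In detail, 39% into the stretch of the path in which the bonds change, the electronic energy at B3LYP-D3(BJ)/def2-SVP in the gas phase stands at 63.1 kcal/mol above the minimum at the reactant end of the path; C3-C4 is 2.50 Å long (bond order 0.10), N9-C1 is 1.53 Å long (0.87), C3-N9 is 2.31 Å long (0.24).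

B: The reacting atoms close a ring of four atoms at that saddle point, by the bonds we named. How do the ring bond and the bond to nitrogen stand relative to each other there?

A: In the calculation, at the transition state, C3-C4 is less advanced than N9-C1. Likewise, C3-N9 is further along than C3-C4 at the transition state.

B: And over the whole path?

A: Take the marks one at a time. N9-C1 is half changed at 16% of the stretch of the path in which the bonds change. C3-C4 is half changed at 72% of that stretch.

B: That bears on the sequence.

A: Concerning the sequence, the blind forecast that C3-C4 would change before N9-C1 along the path does not hold: along the path N9-C1 changes before C3-C4.

B: Does the path pause anywhere between those two events?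

A: The forecast that the path would run in two stages does not hold: the path runs in one stage.

B: The place of the saddle point?

A: On that matter, the forecast that the transition state would be central holds: judged by how far the bond changes have come, the transition state is central.

B: Now the height.

A: The path's own top corresponds to a barrier of 63.1 kcal/mol in electronic energy above the minimum at the reactant end of the path at B3LYP-D3(BJ)/def2-SVP in the gas phase. A single point on the same geometries yields a barrier of 67.1 kcal/mol in electronic energy above the minimum at the reactant end of the path at ωB97M-V/def2-TZVP//B3LYP-D3(BJ)/def2-SVP in the gas phase.

B: And against the number put forward beforehand?

A: As to the height, the blind forecast of 50.0 kcal/mol for the barrier in electronic energy above the minimum at the reactant end of the path at B3LYP-D3(BJ)/def2-SVP in the gas phase lies 13.1 kcal/mol under the calculated value.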